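`C=C[N:2]=[N+:5]=[N-:7].c1cc(C[C:8]#[CH:1])co1>>C=C[n:2]1[n:5][n:7][c:8](Cc2ccoc2)[cH:1]1`

`C[N:2]=[N+:5]=[N-:7].c1cc(C[C:8]#[CH:1])co1>>C[n:2]1[n:5][n:7][c:8](Cc2ccoc2)[cH:1]1`

Taken from left to right as drawn, the one reaction is a 1,3-dipolar cycloaddition of an azide to an alkyne and so is the other.

The single change between the two structures stands on N2: the vinyl member carries a vinyl group there, the methyl member a methyl group. On the left-hand side of each reaction stand two molecules: the azide, a chain of N2, N5 and N7, and the alkyne, whose terminal carbon C1 bears a hydrogen and whose inner carbon C8 bears a methylene group leading to a furan ring. That alkyne is the same molecule in the vinyl member and in the methyl member. On the right-hand side of each reaction stands one molecule, with a five-membered triazole ring of N2, N5, N7, C8 and C1. The right-hand side has two bonds that the left-hand side lacks: N2-C1 and N7-C8. No link between labelled atoms is gone outright, but the triple bond C1-C8 and the double bond N2-N5 of the drawing are gone as such: each pair of atoms stays joined within the ring. The changed group sits directly on an atom whose bonds change, on both sides: on the left on the azide nitrogen N2, bonded to N5; on the right on the ring nitrogen N2, bonded to N5 and C1.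

The four numbers rest on the structures optimised at B3LYP-D3(BJ)/def2-SVP; only the level changes; the reaction energies stay electronic and in the gas phase; reaction energies are ranked with their signs, the more negative being the lower, and not ranked at 1.0 kcal/mol or less apart; right-hand side less left-hand side, taken between the separate, relaxed molecules of the two sides: that is either member's reaction energy.

The vinyl member has a reaction energy of -70.7 kcal/mol at M06-2X/def2-TZVP, the methyl member one of -73.9 kcal/mol; the two differ by 3.2 kcal/mol, with the methyl member the lower.

At ωB97M-V/def2-TZVP, -74.0 kcal/mol is computed as the reaction energy of the vinyl member, -77.1 kcal/mol as that of the methyl member: a difference of 3.1 kcal/mol, and the methyl member lies lower.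

On paper, the methyl member's reaction forwards and the vinyl member's backwards add up to an exchange, whose energy is the methyl member's reaction energy less the vinyl member's.

As the level changes, the vinyl member's reaction energy shifts by -3.3 kcal/mol, the methyl member's by -3.2 kcal/mol: the difference goes from -3.2 kcal/mol to -3.1 kcal/mol, a change of 0.1 kcal/mol.

Within the class (420 counted pairs from 327 reactions), by size, reaction energies shift by 3.4 kcal/mol in the median and differences change by 0.2 kcal/mol; eight in ten differences change by no more than 0.4 kcal/mol; ranking is possible at M06-2X/def2-TZVP for 291 pairs: at ωB97M-V/def2-TZVP the ranking comes out the same in 268, opposite in none, too close to call in 23; this pair is part of that count.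

If the pair is a new one of this class, no correction is applied: the difference at M06-2X/def2-TZVP is taken over at ωB97M-V/def2-TZVP, and eight times out of ten that misses by 0.4 kcal/mol or less; the ranking is kept in 268 of 291 ranked pairs; the 0.2 kcal/mol of a difference compares with 3.4 kcal/mol for a reaction energy on its own: at least double; whether either level is right in itself, these counts do not say.

The rule, applied to this pair, misses by 0.1 kcal/mol, within the 0.4 kcal/mol allowed; at M06-2X/def2-TZVP as at ωB97M-V/def2-TZVP, the lower reaction energy belongs to the methyl member.

How often such an estimate holds was counted on some computed cases of the class; for further cases it may hold less often.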